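`CC[C@@H]1[C@@H](C(=O)OC)[C@H:8]2[CH:2]=[N:7][C@:6]1(C)[N:4]=[N:1]2>>CC[C@@H]1[C@@H](C(=O)OC)[CH:8]=[CH:2][N:7]=[C:6]1C.[N:1]#[N:4]`

`COC(=O)[C@@H]1[C@@H]([N+](=O)[O-])[C@:6]2(C)[N:7]=[CH:2][C@H:8]1[N:1]=[N:4]2>>COC(=O)[C@@H]1[C@@H]([N+](=O)[O-])[C:6](C)=[N:7][CH:2]=[CH:8]1.[N:1]#[N:4]`

The pair shown is made of two reactions of a single class: each time, from left to right as drawn, a retro-Diels-Alder loss of dinitrogen from the bridged adduct of an azine and an alkene or allene.

The ethyl member and the nitro member share one core on the left-hand side: a bicyclic adduct with bridgehead atoms C6 and C8, spanned by three bridges of two atoms each. One bridge is the nitrogen pair N1 and N4, joined by a double bond. A second is the pair C2 and N7, also joined by a double bond. The third is a pair of unlabelled saturated ring carbons. C6 carries a methyl group, and the unlabelled carbon bonded to C8 carries the methyl ester group.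

The right-hand side of each reaction holds two molecules: dinitrogen and a six-membered ring with one nitrogen atom in it. In both reactions, C6-N4 and N1-C8 are gone on the right-hand side. C6-N7 rises to a double bond, and C8-C2 rises to a double bond. C2-N7 drops to a single bond, and N4-N1 rises to a triple bond, the bond of dinitrogen.

One group is changed: the unlabelled ring carbon bonded to C6 carries an ethyl group in the ethyl member and a nitro group in the nitro member. That carbon stands next to C6 on both sides of each reaction. On the left-hand side, its neighbour C6 is the bridgehead bonded to N4. On the right-hand side, C6 is the ring carbon of the C6-N7 double bond.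

At neither level is a structure relaxed again: reactants and products stand as optimised at B3LYP-D3(BJ)/def2-SVP; for both members the reaction energy is taken between the separate, relaxed molecules of the two sides, right-hand side less left-hand side; which member has the lower, that is the more negative, reaction energy is said only for differences above 1.0 kcal/mol; what is compared throughout is the electronic reaction energy in the gas phase.

At B3LYP-D3(BJ)/def2-SVP, -31.7 kcal/mol is computed as the reaction energy of the ethyl member, -34.1 kcal/mol as that of the nitro member, so that the nitro member lies 2.4 kcal/mol lower.

For the reaction energy at B3LYP-D3(BJ)/def2-TZVP the calculation returns -38.4 kcal/mol for the ethyl member and -39.7 kcal/mol for the nitro member; the difference comes to 1.3 kcal/mol, and the lower value belongs to the nitro member.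

Run the nitro member's reaction forwards and the ethyl member's backwards, on paper: the energy of that exchange is the nitro member's reaction energy less the ethyl member's.

The ethyl member's reaction energy shifts by -6.7 kcal/mol between B3LYP-D3(BJ)/def2-SVP and B3LYP-D3(BJ)/def2-TZVP; the nitro member's shifts by -5.6 kcal/mol; the difference was -2.4 kcal/mol and becomes -1.3 kcal/mol: a change of 1.1 kcal/mol.

In this class, where 416 pairs of 385 reactions are counted, a reaction energy shifts by 5.7 kcal/mol in the median, a difference by 0.2 kcal/mol (sizes only); eight in ten differences change by 0.5 kcal/mol at most; 191 pairs can be ranked at B3LYP-D3(BJ)/def2-SVP, and at B3LYP-D3(BJ)/def2-TZVP the ranking is unchanged in 182, reversed in none and lost, as too close, in 9; this pair is one of the pairs counted for the class.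

Looking ahead to the next pair of this class, the difference at B3LYP-D3(BJ)/def2-SVP is kept as the estimate at B3LYP-D3(BJ)/def2-TZVP, with 0.5 kcal/mol either way covering eight cases out of ten; of the 191 ranked pairs the ranking survives in 182; single reaction energies are shifted at least twice as much, 5.7 kcal/mol against 0.2 kcal/mol in the median; the accuracy of either level is not what these counts test.

Carried over unchanged, this pair's difference would be off by 1.1 kcal/mol, outside the 0.5 kcal/mol allowed; the ranking is the same both times: the nitro member lies lower at B3LYP-D3(BJ)/def2-SVP and at B3LYP-D3(BJ)/def2-TZVP.

How often such an estimate holds was counted on some computed cases of the class; for further cases it may hold less often.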